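The forecaster thought first of a hydrogen moving from one ring atom to its neighbour. The drawn structures show as much. The reactant `c1no[cH:4][n:8]1` is a five-membered ring in which C4 carries H4 and is bonded to N8. In the product `c1n[o+][c-:4][nH:8]1` the same hydrogen stands on N8, C4 bears a formal negative charge and the ring oxygen a formal positive one. The C4-H4 bond breaks and the N8-H4 bond forms, and the three reacting atoms make a three-membered ring at the transition state.

How high should the barrier be? The forecaster reasoned that the bond given up is a strong one on a ring carbon. It reasoned that the product would leave a lone pair on that carbon beside a positively charged oxygen, with only limited help expected from the protonated nitrogen. The forecaster expected the product to lie high above the reactant. It thought that the tight three-centre bridge, with its small angles at the hydrogen, would add a cost of its own on top of that penalty.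

Where should the hydrogen stand at the saddle point? The forecaster argued that a step climbing to such a product should have a transition state that looks like the product. It expected the bond from carbon to hydrogen to be clearly stretched, and it expected the new bond from nitrogen to hydrogen to be the shorter of the two. The hydrogen should, in the forecaster's view, have passed the midpoint of its journey.

What does the geometry look like in the calculation? The hydrogen starts with C4-H4 at 1.09 Å at the reactant end of the path and ends with N8-H4 at 1.01 Å at the product end of the path. At the saddle point the calculation gives N8-H4 at 1.27 Å and C4-H4 at 1.31 Å at the transition state. The structure has a single imaginary frequency of 1697i cm-1, and the path runs in one stage.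

How far have the bonds changed there? A word on the measures: bond orders are Wiberg bond orders in the IAO basis and charges are IAO charges, at B3LYP-D3(BJ)/def2-SVP. The calculation gives an N8-H4 bond order of 0.41 at the transition state and a C4-H4 bond order of 0.46. On the whole, the two forming and breaking bonds have made 48% of their change in bond order on average.

Where does the charge go? The migrating hydrogen carries a charge of 0.18 e on H4 at the reactant end of the path and a charge of 0.30 e on H4 at the transition state. The carbon it leaves has a charge of 0.19 e on C4 at the reactant end of the path and a charge of 0.02 e on C4 at the transition state.

What does the step cost? On the convention: what follows is electronic energy at ωB97M-V/def2-TZVP on geometries from B3LYP-D3(BJ)/def2-SVP in the gas phase wherever nothing else is named, with each barrier counted from the minimum at the reactant end of the path. Across the functionals, the same saddle point gives a barrier in electronic energy above the minimum at the reactant end of the path in the gas phase of 77.2 kcal/mol at B3LYP-D3(BJ)/def2-SVP, 77.1 kcal/mol at M06-2X/def2-TZVP and 75.9 kcal/mol at ωB97M-V/def2-TZVP. For the two ends the calculation gives a reaction energy of 27.5 kcal/mol in electronic energy between the minima at the two ends of the path at ωB97M-V/def2-TZVP//B3LYP-D3(BJ)/def2-SVP in the gas phase.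

Now the guesses, one at a time. On the height of the climb: the blind forecast of 68.0 kcal/mol for the barrier in electronic energy above the minimum at the reactant end of the path at ωB97M-V/def2-TZVP//B3LYP-D3(BJ)/def2-SVP in the gas phase came out 7.9 kcal/mol too low.

On the forming bond: the blind forecast of 1.30 Å for N8-H4 at the transition state came out 0.03 Å too long, which counts as a hit.

On the breaking bond: the forecast of 1.38 Å for C4-H4 came out 0.07 Å too long, which counts as a hit.

On the look of the saddle point: the blind forecast that the transition state would be late does not hold: this is a central transition state.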